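To the forecaster, the first thing to weigh in `[N:1](CC[C@]1(CCOC2(CCCC2)C1)c1ccccn1)(CCC[CH2:9][Br:5])CC1CCCC1>>[Br-:5].C1CC(CC1)C[N+:1]1(CCC[CH2:9]1)CC[C@]1(c2ccccn2)CC2(OCC1)CCCC2` was charge.

The change drawn is a ring closure in which an amine displaces bromide from its own chain.

The forecaster reasoned that a neutral reactant would become a separated cation and anion in the gas phase. It argued that the transition state would carry a large dipole, with only electrostatic attraction to stabilise it. The forecaster expected this to raise the barrier.

What would lower it? Bromide should be a good leaving group. The nitrogen should be a fairly basic trialkyl centre, and its polarisable substituents should help to stabilise the positive charge. The forecaster judged C9 an open primary carbon. The forecaster thought the five-membered closure favourable, though it expected the short tether to bend the nitrogen-carbon-bromine angle at a small cost. The forecaster expected another small cost from the groups on N1 as the nitrogen became four-coordinate. The forecaster concluded with a single figure for the barrier.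

How far should the two bonds be stretched at the transition state? The forecaster reasoned that charge separation was uphill in the gas phase, so the transition state should be late. It expected substantial ionisation of the departing bromide, with Br5-C9 stretched well beyond its length in the reactant. It expected C9-N1 to be fairly advanced, though longer than in the product. The ring tether should also favour a reasonably close approach of the nitrogen. The forecaster concluded with one length for each bond.

The origin of the energies and structures is OrbMol v2 (a neural network potential). Energies are gas-phase electronic energy, counted from the path's first minimum.

How large is the barrier? The computation gives a 23.0 kcal/mol barrier. The blind guess of 23.0 kcal/mol for the barrier was right to the printed digit. One initial conformer underlies the barrier.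

How far have the two bonds changed at the saddle point? GFN2-xTB provided the bond orders, of Wiberg's kind. The optimised structure carries a bond order of 0.31 for C9-N1 at the transition state and a bond order of 0.57 for Br5-C9. By these bond orders, the transition state is earlier than the late one that the forecaster expected.

What of the new ring bond? The product has C9-N1 of length 1.51 Å at the product end, and the saddle point shows C9-N1 of length 2.06 Å at the saddle point. The guess of 2.10 Å for C9-N1 ended up 0.04 Å too long.

The bond to bromine remains. The reactant has Br5-C9 at 1.96 Å at the reactant end, and the saddle point shows Br5-C9 at 2.48 Å in the transition state. The guess of 2.60 Å for Br5-C9 turned out 0.12 Å too long. The potential was built to copy ωB97M-V/def2-TZVPD.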